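`n1[c:8](-[c:3]2ccc(F)cc2)[c:5]([n:6](c1-c1ccccc1)[CH2:4]OC)-[c:2]1[c:1]2cc[nH]c2nc[cH:7]1`
`c1c2[c:15](ccc1)[c:12](-[n:16]1[c:18]([CH2:11]C)nn[c:17]1-[c:10]1ccc(-c3ccccc3)cc1)[cH:14]cn2`

An imidazole ring and the pyridine ring of a fused pyrrolopyridine are joined by the single bond C5-C2 in case A, `n1[c:8](-[c:3]2ccc(F)cc2)[c:5]([n:6](c1-c1ccccc1)[CH2:4]OC)-[c:2]1[c:1]2cc[nH]c2nc[cH:7]1`. A triazole ring and the pyridine ring of a quinoline are joined by the single bond N16-C12 in case B, `c1c2[c:15](ccc1)[c:12](-[n:16]1[c:18]([CH2:11]C)nn[c:17]1-[c:10]1ccc(-c3ccccc3)cc1)[cH:14]cn2`. Behind energies and geometries stands OrbMol v2 (a neural network potential). In both molecules the axis links a five-membered aromatic ring to a six-membered ring that holds a ring nitrogen and shares an edge with a second ring. The drawings part at two places, among others: the axis leaves the five-membered ring from carbon in case A and from nitrogen in case B, and the fused partner has five members in case A and six in case B. Each shows the passage of two joined aromatic rings through a common plane. Next to the axis of case A, N6 bears a methylene carbon, C8 bears an aryl ring, C1 belongs to a fused ring and C7 bears a hydrogen. The methylene carbon on N6 carries a methoxy group, the aryl ring on C8 holds fluorine at its para position, and a phenyl ring sits on the imidazole carbon between the two nitrogens. At the saddle point N6 of case A faces C7 and C8 faces C1. The angle between the two ring planes of case A moves from about 55° through 5° in the transition state to about 55°. At the transition state, where N6 of case A meets C7, H4···H7 is down to 1.77 Å. A turn about C8-C3 of case A comes with the motion. Energies are gas-phase electronic energy, counted from the starting minimum. The passage requires a 15.8 kcal/mol barrier for case A. Each barrier comes from one starting conformer only. End minus start of case A is 0.2 kcal/mol, too little to call one the lower. The potential was fitted to ωB97M-V/def2-TZVPD. Case B is read in the same order. Of the four atoms beside the axis of case B, C15 belongs to a fused ring, C14 bears a hydrogen, C18 bears a methylene carbon and C17 bears an aryl ring. The methylene carbon on C18 belongs to an ethyl group, and the aryl ring on C17 bears a phenyl ring at its para position. Going through the plane brings C18 of case B past C14 and C17 past C15. In the first minimum the twist about N16-C12 of case B is about 65°, at the saddle point 15°, in the second minimum about 70°. At the transition state, where C18 of case B meets C14, H11···H14 is down to 1.89 Å. A turn about C17-C10 of case B comes with the motion. The same passage takes a climb of 28.0 kcal/mol to the saddle point for case B. End minus start of case B is 0.1 kcal/mol, too little to call one the lower. A single transition state was found per molecule, and more may exist. The two climbs can now be set side by side. From case A to case B the barrier goes up by 12.2 kcal/mol. Beyond the axis, case A carries fluorine and a pyrrole ring, and case B carries an ethyl group and a benzene ring. These are different molecules, so a gap in barrier need not come from the axis alone.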